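`O=c1o[c:2](C(F)(F)F)[cH:1][cH:6][cH:9]1.FC(F)(F)[C:4]#[CH:5]`

A trifluoromethyl group sits on C2 of the ring and a second one on C4 of the triple bond in `O=c1o[c:2](C(F)(F)F)[cH:1][cH:6][cH:9]1.FC(F)(F)[C:4]#[CH:5]>>O=C1O[C@@:2]2(C(F)(F)F)[CH:1]=[CH:6][C@@H:9]1[CH:5]=[C:4]2C(F)(F)F`. The step drawn here, read from left to right, is a Diels-Alder reaction of a 2-pyrone with an alkyne. The ring compound, `O=c1[cH:9][cH:6][cH:1][c:2](C(F)(F)F)o1`, is a six-membered ring of five carbons and one oxygen. Read round from the unlabelled carbonyl carbon, the ring runs through the ring oxygen to C2, then C1, C6 and C9, and back to the carbonyl carbon. C2 thus stands next to the ring oxygen and C9 next to the carbonyl carbon. C2 bears the trifluoromethyl group and no hydrogen, while C1, C6 and C9 each bear one hydrogen. The partner, `[CH:5]#[C:4]C(F)(F)F`, is a chain of three carbons: C5 bears a hydrogen and is joined by the triple bond to C4, which bears the trifluoromethyl group. The two ends of the ring's four-carbon stretch, C2 and C9, are the atoms that take up the alkyne. C9-C5 forms and C2-C4 forms, which joins the two carbons bearing trifluoromethyl groups to each other and the two carbons bearing hydrogen to each other. Within the ring, C6-C1 rises to a double bond, while C9-C6 and C1-C2 each drop to a single bond. The triple bond C5-C4 becomes a double bond. No bond breaks in this step. The product, `O=C1O[C@@:2]2(C(F)(F)F)[CH:1]=[CH:6][C@@H:9]1[CH:5]=[C:4]2C(F)(F)F`, is bicyclic: the two new bonds close a new six-membered carbon ring, and the ring oxygen and the carbonyl carbon now form a two-atom bridge between C2 and C9. C2 now bears the ring oxygen, its trifluoromethyl group, C1 and C4; C9 bears its hydrogen, the carbonyl carbon, C6 and C5. B3LYP-D3(BJ)/def2-SVP for energies, geometries and harmonic frequencies alike, ideal gases at 298.15 K and 1 atm each; in this class two molecules meet at the saddle point, and barriers count from the separated molecules. From electronic to Gibbs free energy a barrier adds three changes: zero-point energy, thermal enthalpy, and entropy times minus the temperature. The barrier goes from 18.0 kcal/mol in electronic energy to 31.8 kcal/mol in free energy: by +13.8 kcal/mol. The entropy term alone comes to +13.7 kcal/mol: at the saddle point two molecules move as one unit, and free motion has turned into vibration. 157 reactions counted for the class: a median correction of +13.5 kcal/mol, four in five between +12.4 kcal/mol and +14.8 kcal/mol; here it lies inside that range. Among these reactions a correction of +13.5 kcal/mol brought the electronic barrier to the one in free energy, within a margin of 1.3 kcal/mol, in at least four cases in five. Here: 31.5 kcal/mol by the sum, 31.8 kcal/mol by the calculation: 0.3 kcal/mol apart, inside the margin.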